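Bonds to make and break, read off `COC(=O)[CH-:6][N+:3](=O)[O-].C[C:8]1=[CH:4]CC[C:1]1=[O:9]>>COC(=O)[C@H:6]([N+:3](=O)[O-])[C@H:4]1CC[C:1]([O-:9])=[C:8]1C`: C6-C4 forms, and nothing is drawn as breaking. C6 carries the negative charge and sits between the ester carbon and N3. C4 is double-bonded to C8, C8 bears the methyl group and is bonded to C1, and C1 carries O9. The ring of that ketone has five atoms. In the same step, C4-C8 drops to a single bond, C8-C1 rises to a double bond and C1-O9 drops to a single bond. As drawn, the negative charge ends up on O9.

As drawn, from left to right, this step is a conjugate addition to an unsaturated carbonyl compound.

Now my questions. How high is this step? What do I mean when I say "the barrier"? Is it a bare electronic energy or a free energy? How far does the functional move the number? What does the medium do to it?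

I need a convention before I write any energy down. What follows is electronic energy at ωB97M-V/def2-TZVP on geometries from B3LYP-D3(BJ)/ma-def2-SVP (with p functions on hydrogen) in a conductor-like polarizable continuum model of dimethyl sulfoxide wherever nothing else is named, with each barrier counted from the separated molecules; the geometries were optimised in that medium too. The bare climb to the saddle point comes out as a barrier in electronic energy above the separated molecules at ωB97M-V/def2-TZVP//B3LYP-D3(BJ)/ma-def2-SVP (with p functions on hydrogen) in a conductor-like polarizable continuum model of dimethyl sulfoxide that comes to 14.2 kcal/mol. I take that as my starting figure. Every figure from here on belongs to this one saddle point.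

Zero-point energy is my next stop. Here I write down a barrier in electronic energy with zero-point energy above the separated molecules at ωB97M-V/def2-TZVP//B3LYP-D3(BJ)/ma-def2-SVP (with p functions on hydrogen) in a conductor-like polarizable continuum model of dimethyl sulfoxide that comes to 15.6 kcal/mol.

The enthalpy of activation is the difference in heat content between the saddle point and the separated molecules at constant pressure. For this saddle point I note a barrier in enthalpy above the separated molecules at ωB97M-V/def2-TZVP//B3LYP-D3(BJ)/ma-def2-SVP (with p functions on hydrogen) in a conductor-like polarizable continuum model of dimethyl sulfoxide that comes to 15.3 kcal/mol.

Now free energy. The calculation arrives at a barrier in free energy (harmonic, 1 atm) above the separated molecules at ωB97M-V/def2-TZVP//B3LYP-D3(BJ)/ma-def2-SVP (with p functions on hydrogen) in a conductor-like polarizable continuum model of dimethyl sulfoxide that comes to 28.3 kcal/mol. I change the treatment of the low modes and move on. That choice leaves me with a barrier in free energy (low modes after Grimme, 1 atm) above the separated molecules at ωB97M-V/def2-TZVP//B3LYP-D3(BJ)/ma-def2-SVP (with p functions on hydrogen) in a conductor-like polarizable continuum model of dimethyl sulfoxide that comes to 29.3 kcal/mol. I go back to the harmonic modes and change the standard state. This time I have a barrier in free energy (harmonic, 1 M) above the separated molecules at ωB97M-V/def2-TZVP//B3LYP-D3(BJ)/ma-def2-SVP (with p functions on hydrogen) in a conductor-like polarizable continuum model of dimethyl sulfoxide that comes to 26.4 kcal/mol. I make both choices at once. My last figure of this kind is a barrier in free energy (low modes after Grimme, 1 M) above the separated molecules at ωB97M-V/def2-TZVP//B3LYP-D3(BJ)/ma-def2-SVP (with p functions on hydrogen) in a conductor-like polarizable continuum model of dimethyl sulfoxide that comes to 27.4 kcal/mol.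

On to the level of theory. I keep the structures as they are and change only the method of the energy. With the saddle point and the minima on both sides kept as optimised at B3LYP-D3(BJ)/ma-def2-SVP (with p functions on hydrogen), the barrier in electronic energy above the separated molecules in a conductor-like polarizable continuum model of dimethyl sulfoxide comes to 12.6 kcal/mol at B3LYP-D3(BJ)/ma-def2-SVP (with p functions on hydrogen), 14.7 kcal/mol at M06-2X/def2-TZVP, 15.3 kcal/mol at ωB97X-D/def2-TZVP and 14.2 kcal/mol at ωB97M-V/def2-TZVP.

The medium is my last question about the barrier. I take three media in turn. Going from the gas phase to a conductor-like polarizable continuum model of dichloromethane at B3LYP-D3(BJ)/ma-def2-SVP (with p functions on hydrogen), both on the geometries optimised in a conductor-like polarizable continuum model of dimethyl sulfoxide, in electronic energy, raises the barrier, counted from the separated molecules, by 9.8 kcal/mol. Then I try the second one. Going from the gas phase to a conductor-like polarizable continuum model of dimethyl sulfoxide at B3LYP-D3(BJ)/ma-def2-SVP (with p functions on hydrogen), both on the geometries optimised in a conductor-like polarizable continuum model of dimethyl sulfoxide, in electronic energy, raises the barrier, counted from the separated molecules, by 10.8 kcal/mol. Then the third. Going from the gas phase to a conductor-like polarizable continuum model of water at B3LYP-D3(BJ)/ma-def2-SVP (with p functions on hydrogen), both on the geometries optimised in a conductor-like polarizable continuum model of dimethyl sulfoxide, in electronic energy, raises the barrier, counted from the separated molecules, by 10.9 kcal/mol.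

Where does the step lead? The path ends with a 14.2 kcal/mol reaction energy in electronic energy between the minima at the two ends of the path at B3LYP-D3(BJ)/ma-def2-SVP (with p functions on hydrogen) in a conductor-like polarizable continuum model of dimethyl sulfoxide. The same minima have a 12.2 kcal/mol reaction energy in electronic energy between the minima at the two ends of the path at ωB97M-V/def2-TZVP//B3LYP-D3(BJ)/ma-def2-SVP (with p functions on hydrogen) in a conductor-like polarizable continuum model of dimethyl sulfoxide.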